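I start with the drawing: `CC(C)/[CH:8]=[S+:7]/[O-:4].Fc1ccc([C:9]#[CH:5])cc1>>CC(C)[C@@H:8]1[S:7][O:4][CH:5]=[C:9]1c1ccc(F)cc1`. On the left, C8 carries an isopropyl group and a hydrogen, and a double bond joins it to S7. S7 bears the formal positive charge and O4 the formal negative charge. In the alkyne, C9 bears the fluorophenyl ring and C5 bears a hydrogen. Now the right side. C8-C9 forms. O4-C5 forms. C8-S7 drops to a single bond. C9-C5 is drawn triple on the left and double on the right. The product holds a ring of five atoms: C8, S7, O4, C5 and C9. The step drawn here, read from left to right, is a 1,3-dipolar cycloaddition of a sulfine (a thiocarbonyl oxide) to an alkyne. At the saddle point the reacting atoms form a ring of five atoms.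

Now I need energies. How high is the barrier? How much energy separates the two sides? How far do these numbers differ from level to level? The saddle point and the minima on both sides were optimised at B3LYP-D3(BJ)/def2-SVP. Every other level I use is a single point on those structures. The level is B3LYP-D3(BJ)/def2-SVP in the gas phase and the energies are given in electronic energy, unless something else is named; a barrier is counted from the separated molecules.

I take the geometry's own level as my reference. The step has to pass a 10.3 kcal/mol barrier in electronic energy above the separated molecules at B3LYP-D3(BJ)/def2-SVP in the gas phase. Between its two sides lies a -65.5 kcal/mol reaction energy in electronic energy between the separate, relaxed molecules of the two sides at B3LYP-D3(BJ)/def2-SVP in the gas phase. I write both down.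

I stay on the same basis set for the next level. There I find a 20.6 kcal/mol barrier in electronic energy above the separated molecules at B3LYP/def2-SVP//B3LYP-D3(BJ)/def2-SVP in the gas phase. The two sides now stand apart by a -55.4 kcal/mol reaction energy in electronic energy between the separate, relaxed molecules of the two sides at B3LYP/def2-SVP//B3LYP-D3(BJ)/def2-SVP in the gas phase. I note the shift: in electronic energy in the gas phase, the change from B3LYP-D3(BJ)/def2-SVP to B3LYP/def2-SVP//B3LYP-D3(BJ)/def2-SVP raises the barrier, counted from the separated molecules, by 10.3 kcal/mol.

Then I change the basis set. The saddle point now comes with a 10.5 kcal/mol barrier in electronic energy above the separated molecules at B3LYP-D3(BJ)/6-31G(d)//B3LYP-D3(BJ)/def2-SVP in the gas phase. For the two sides I get a -63.8 kcal/mol reaction energy in electronic energy between the separate, relaxed molecules of the two sides at B3LYP-D3(BJ)/6-31G(d)//B3LYP-D3(BJ)/def2-SVP in the gas phase. In electronic energy in the gas phase, the change from B3LYP-D3(BJ)/def2-SVP to B3LYP-D3(BJ)/6-31G(d)//B3LYP-D3(BJ)/def2-SVP moves the barrier, counted from the separated molecules, by 0.2 kcal/mol, which counts as about the same.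

Two of the remaining levels share a functional, and I take them one basis set after the other. I begin with a 14.3 kcal/mol barrier in electronic energy above the separated molecules at M06-2X/6-31G(d)//B3LYP-D3(BJ)/def2-SVP in the gas phase. Beside it goes a -68.6 kcal/mol reaction energy in electronic energy between the separate, relaxed molecules of the two sides at M06-2X/6-31G(d)//B3LYP-D3(BJ)/def2-SVP in the gas phase. In electronic energy in the gas phase, the change from B3LYP-D3(BJ)/def2-SVP to M06-2X/6-31G(d)//B3LYP-D3(BJ)/def2-SVP raises the barrier, counted from the separated molecules, by 4.0 kcal/mol.

On to its partner. This one has a 16.0 kcal/mol barrier in electronic energy above the separated molecules at M06-2X/6-311+G(d,p)//B3LYP-D3(BJ)/def2-SVP in the gas phase. The two sides are separated by a -62.1 kcal/mol reaction energy in electronic energy between the separate, relaxed molecules of the two sides at M06-2X/6-311+G(d,p)//B3LYP-D3(BJ)/def2-SVP in the gas phase. In electronic energy in the gas phase, the change from B3LYP-D3(BJ)/def2-SVP to M06-2X/6-311+G(d,p)//B3LYP-D3(BJ)/def2-SVP raises the barrier, counted from the separated molecules, by 5.7 kcal/mol.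

One level is left. Here the saddle point carries a 17.8 kcal/mol barrier in electronic energy above the separated molecules at PBE0-D3(BJ)/def2-TZVP//B3LYP-D3(BJ)/def2-SVP in the gas phase. I pair it with a -54.5 kcal/mol reaction energy in electronic energy between the separate, relaxed molecules of the two sides at PBE0-D3(BJ)/def2-TZVP//B3LYP-D3(BJ)/def2-SVP in the gas phase. In electronic energy in the gas phase, the change from B3LYP-D3(BJ)/def2-SVP to PBE0-D3(BJ)/def2-TZVP//B3LYP-D3(BJ)/def2-SVP raises the barrier, counted from the separated molecules, by 7.5 kcal/mol. Outside that comparison, ωB97M-V/def2-TZVP, which benchmarks usually find more accurate, gives this step a barrier of 21.7 kcal/mol and a reaction energy of -52.1 kcal/mol on the same geometries.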